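`C/[CH:4]=[N+:3](/C)[O-:8].C[C:5](C)=[CH:2]CC#N`

Two bonds have to be made here, C4-C2 and O8-C5, in `C/[CH:4]=[N+:3](/C)[O-:8].C[C:5](C)=[CH:2]CC#N>>C[C@H:4]1[N:3](C)[O:8][C:5](C)(C)[C@@H:2]1CC#N`. As drawn, from left to right, this step is a 1,3-dipolar cycloaddition of a nitrone to an alkene. On the same board, the drawn double bond C4-N3 drops to a single bond, and so does the drawn double bond C2-C5.

Let us read the partners slowly. Start with the left-hand one, `C/[CH:4]=[N+:3](/C)[O-:8]`. In this nitrone, C4 carries a methyl group and a hydrogen, N3 carries the other methyl group and a formal positive charge, and O8 carries the formal negative charge. N3 stands between C4 and O8, and each of those two atoms takes up one new bond. In the alkene `C[C:5](C)=[CH:2]CC#N`, C5 holds two methyl groups, and C2 holds a hydrogen and the cyanomethyl group. The cyano group carries no label, and a methylene joins it to C2.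

Now the right-hand side, `C[C@H:4]1[N:3](C)[O:8][C:5](C)(C)[C@@H:2]1CC#N`. Here C4 is joined to C2, and O8 is joined to C5. N3 and O8 carry no formal charge in this drawing, and the drawing fixes the configuration at C4 and at C2. Read round the drawing and the ring of the product has five members, with nitrogen and oxygen side by side. The transition state we follow is endo, with the cyanomethyl group as the reference.

We need our conventions on the board before any numbers go up. The bond orders are of Wiberg's kind, in the IAO basis. The setting, unless another is named: electronic energy, B3LYP-D3(BJ)/def2-SVP, the gas phase, with a barrier measured from the complex of the two partners. Along the path the bonds change in one stage.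

Where does the transition state lie? The transition state lies at 48% of the stretch of the path in which the bonds change. How far have the bond changes come there? Judged by how far the bond changes have come, the transition state is early. And how high is the barrier? The calculation gives a 21.6 kcal/mol barrier above the complex of the two partners, in electronic energy at B3LYP-D3(BJ)/def2-SVP in the gas phase. Beside it we write a 24.5 kcal/mol barrier above the complex of the two partners, in electronic energy at ωB97M-V/def2-TZVP//B3LYP-D3(BJ)/def2-SVP in the gas phase.

We now mark C4-C2 and O8-C5 on the board. The point at 49% of the stretch of the path in which the bonds change has an electronic energy at B3LYP-D3(BJ)/def2-SVP in the gas phase of 21.6 kcal/mol above the complex of the two partners, with 2.16 Å for C4-C2 (bond order 0.43), 2.09 Å for O8-C5 (0.35).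

Then we read C4-C2 and O8-C5 once more. The point at 98% of that stretch has an energy of -7.1 kcal/mol, with 1.61 Å for C4-C2 (bond order 0.93), 1.60 Å for O8-C5 (0.83).

The path goes on beyond the point at 98% of that stretch: the energy there is still 7.1 kcal/mol above the minimum at the product end of the path. The whole step carries a -14.2 kcal/mol reaction energy between the minima at the two ends of the path, in electronic energy at B3LYP-D3(BJ)/def2-SVP in the gas phase.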